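Student: What does this step make, and how should I read its reaction energy?

Tutor: Let us take the drawing as it stands: `[CH:9]#[N+:6][CH2-:5].COC(=O)[C:1](OC(C)=O)=[CH2:2]>>COC(=O)[C@@:1]1(OC(C)=O)[CH2:5][N:6]=[CH:9][CH2:2]1`. On the alkene, C1 is the end of the double bond that carries a methyl ester group and an acetoxy group, and C2 is the methylene end with its two hydrogens. On the ylide, C9 is the end with one hydrogen, and C5 is the end with two hydrogens and a formal negative charge. The formal positive charge sits on N6, the central atom of the ylide.

As drawn, from left to right, this step is a 1,3-dipolar cycloaddition of a nitrile ylide to an alkene.

Two molecules stand on the left, and one stands on the right. That one molecule, `COC(=O)[C@:1]1(OC(C)=O)[CH2:2][CH:9]=[N:6][CH2:5]1`, has a five-membered ring with one nitrogen in it and carries no formal charges. Two bonds form: C9-C2 joins the ylide's hydrogen-bearing end to the methylene end of the alkene, and C5-C1 joins the ylide's other end to the carbon with the two oxygen-containing groups. C2-C1 drops to a single bond. The ylide's carbon-nitrogen triple bond is drawn as a double bond in the product. C1 is a stereocentre in the product, drawn with one configuration.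

The level is B3LYP-D3(BJ)/def2-SVP in the gas phase, for geometries and harmonic frequencies too; both reaction energies are differences between the separate, relaxed molecules of the two sides, product side less reactant side; the class is one in which two molecules become one. A correction of +6.0 kcal/mol leads from this step's reaction energy of -72.0 kcal/mol in electronic energy to -66.0 kcal/mol with zero-point energy. Zero-point energy is what vibrations hold even at absolute zero; where two molecules join, part of their translation and rotation turns into new vibrations, which add to the product side's zero-point energy. For the 22,029 computed steps of whatever class in which two molecules become one, the largest with 28 non-hydrogen atoms, the correction has a median of +4.5 kcal/mol, and four in five lie between +3.4 kcal/mol and +5.6 kcal/mol; for a step whose class is not counted, that gives: electronic reaction energy plus 4.5 kcal/mol, margin 1.1 kcal/mol. That count is mostly of cycloadditions, though, and a whole class of any kind can lie outside its margin. +6.1 kcal/mol is the median correction of 262 counted steps of this one class; four in five of them lie from +5.6 kcal/mol to +6.6 kcal/mol; the step told here stands inside that range. On a further step of the class the estimate of the reaction energy with zero-point energy is its electronic reaction energy plus 6.1 kcal/mol, give or take 0.5 kcal/mol, that range's farthest reach from its median; the two margins come from how far the corrections scatter; the error of the level itself is in neither. On this step the coarser rule gives -67.5 kcal/mol against -66.0 kcal/mol computed: 1.5 kcal/mol apart, outside the coarser rule's margin of 1.1 kcal/mol. By the class's rule the estimate is -72.0 kcal/mol plus 6.1 kcal/mol, or -65.9 kcal/mol: a gap of 0.1 kcal/mol to the computed -66.0 kcal/mol, inside that rule's margin of 0.5 kcal/mol; here the class's rule comes nearer. B3LYP-D3(BJ)/def2-SVP puts this step's electronic reaction energy too high: on the same geometries ωB97M-V/def2-TZVP gives -79.1 kcal/mol.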